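`Clc1ccc([CH:1]=[N+:4]=[N-:6])cc1.C1COC([C:9]#[CH:7])O1`

The ring in which the bonds change holds five atoms, C1, N4, N6, C7 and C9, and the reaction as drawn is `Clc1ccc([CH:1]=[N+:4]=[N-:6])cc1.C1COC([C:9]#[CH:7])O1>>Clc1ccc([C@H:1]2[N:4]=[N:6][CH:7]=[C:9]2C2OCCO2)cc1`. The step drawn here, read from left to right, is a 1,3-dipolar cycloaddition of a diazo compound to an alkyne.

On the left stand two neutral molecules. In the diazo compound, C1 carries one hydrogen and the para-chlorophenyl group and is doubly bonded to N4. N4, the middle nitrogen, bears the formal positive charge, and the terminal nitrogen N6 bears the formal negative charge. In the alkyne, C7 is the terminal carbon with its hydrogen, C9 carries the dioxolane ring, and a triple bond joins the two. On the right every one of these atoms is still present, now in a single ring. Read round it, C1 is bonded to N4, N4 to N6, N6 to C7, C7 to C9 and C9 to C1. Two bonds form, C1-C9 and N6-C7. C1-N4 drops to a single bond and C9-C7 drops to a double bond. N6-N4 is drawn double on both sides, and the formal charges on N4 and N6 are gone. C1 now bears four different groups and is a stereocentre.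

Energies and bond orders come next. Unless something else is named, an energy here is an electronic energy at B3LYP-D3(BJ)/def2-SVP in the gas phase and a barrier is counted from the complex of the two partners. In the same way, charges are IAO charges and bond orders are Wiberg bond orders in the IAO basis. The pairs to look at are C1 with C9 and N6 with C7. 1% into the stretch of the path in which the bonds change, the electronic energy at B3LYP-D3(BJ)/def2-SVP in the gas phase stands at 8.9 kcal/mol above the complex of the two partners; C1-C9 is 2.60 Å long (bond order 0.06), N6-C7 is 2.60 Å long (0.06).

Where does the transition state lie? The transition state lies at 33% of the stretch of the path in which the bonds change. How high is the barrier there? The calculation gives a barrier of 16.1 kcal/mol above the complex of the two partners, in electronic energy at B3LYP-D3(BJ)/def2-SVP in the gas phase. Beside it stands a barrier of 17.9 kcal/mol above the complex of the two partners, in electronic energy at ωB97M-V/def2-TZVP//B3LYP-D3(BJ)/def2-SVP in the gas phase. Is the transition state early or late? Early or late is judged here by the bond orders: on average the two forming bonds have come 27% of their way at the transition state (early under 40%, late over 60%), which makes it early; the place on the way, in per cent of the stretch, is a second measure. Along the path the bonds change in one stage.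

The atoms to look at once again are C1, C9, N6 and C7. 76% into the stretch of the path in which the bonds change, the electronic energy at B3LYP-D3(BJ)/def2-SVP in the gas phase stands at 12.9 kcal/mol below the complex of the two partners; C1-C9 is 1.72 Å long (bond order 0.85), N6-C7 is 1.83 Å long (0.80). The path goes on beyond the point at 76% of that stretch: the energy there is still 33.0 kcal/mol above the minimum at the product end of the path. The step has a reaction energy of -45.9 kcal/mol between the minima at the two ends of the path, in electronic energy at B3LYP-D3(BJ)/def2-SVP in the gas phase.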